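Let us write the reaction on the board, `C/[CH:1]=[CH:2]/[CH:3]=[CH2:7].FC[CH:4]=[O:5]>>C[C@H:1]1[CH:2]=[CH:3][CH2:7][C@H:4](CF)[O:5]1`, and start from the bonds. C7-C4 forms and C1-O5 forms. C4-O5 drops to a single bond, C7-C3 drops to a single bond, C2-C1 drops to a single bond, and C3-C2 rises to a double bond. Now we look at what carries these labels. The diene `C/[CH:1]=[CH:2]/[CH:3]=[CH2:7]` has a methylene end at C7 and a methyl group on C1; the aldehyde `FC[CH:4]=[O:5]` has C4, bearing the fluoromethyl group, and O5. Here C7 meets C4 and C1 meets O5. We call this pairing meta, the name the paths go by.

The same two molecules can also join the other way round, `C/[CH:1]=[CH:2]/[CH:3]=[CH2:7].FC[CH:4]=[O:5]>>C[C@@H:1]1[CH:2]=[CH:3][CH2:7][O:5][C@@H:4]1CF`. Now C1-C4 forms and C7-O5 forms. C4-O5 drops to a single bond, C1-C2 drops to a single bond, C3-C7 drops to a single bond, and C2-C3 rises to a double bond. This pairing goes by the name ortho.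

Each pairing comes in two shapes, exo and endo, with the same bonds made in both. In all four paths the reacting atoms form a ring of six atoms at the transition state. We write the four products side by side: exo meta gives `C[C@H]1C=CC[C@H](CF)O1`, endo meta gives `C[C@H]1C=CC[C@@H](CF)O1`, endo ortho gives `C[C@@H]1C=CCO[C@@H]1CF`, and exo ortho gives `C[C@H]1C=CCO[C@@H]1CF`.

Four questions stand open on our board. How far have the new bonds come at each transition state? How high is each barrier? Where does each transition state stand along its path? And what goes with the barrier?

We need a measure for the bonds. By bond order is meant the Wiberg bond order in the IAO basis, at B3LYP-D3(BJ)/def2-SVP. Let us walk along the exo meta path: C7-C4 has covered 48% of the way to its product bond order at the transition state of the exo meta path, and C1-O5 has covered 31% of the way to its product bond order. We turn to the endo meta path: C7-C4 has covered 48% of the way to its product bond order at the transition state of the endo meta path, and C1-O5 has covered 31% of the way to its product bond order. We cross to the other pairing, with the endo ortho path: C1-C4 has covered 46% of the way to its product bond order at the transition state of the endo ortho path, and C7-O5 has covered 38% of the way to its product bond order. That leaves the exo ortho path: C1-C4 has covered 44% of the way to its product bond order at the transition state of the exo ortho path, and C7-O5 has covered 39% of the way to its product bond order.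

Now the heights. Here the level is ωB97M-V/def2-TZVP//B3LYP-D3(BJ)/def2-SVP in the gas phase, energies are told in electronic energy and a barrier is measured from the separated molecules, save where something else is named. We set the four saddle points next to one another, and the calculation lists them in rising order of the barrier in electronic energy above the separated molecules at ωB97M-V/def2-TZVP//B3LYP-D3(BJ)/def2-SVP in the gas phase: the endo meta path, 19.0 kcal/mol; the exo meta path, 20.6 kcal/mol; the endo ortho path, 23.3 kcal/mol; the exo ortho path, 26.5 kcal/mol.

What of the two shapes in the meta pairing? The endo meta path is favoured over the exo meta path, of the paths computed. In the calculation, the barrier in electronic energy above the separated molecules at ωB97M-V/def2-TZVP//B3LYP-D3(BJ)/def2-SVP in the gas phase of the endo meta path lies 1.6 kcal/mol below that of the exo meta path. Across all four paths we have a range of 7.5 kcal/mol between the lowest and the highest value of the barrier in electronic energy above the separated molecules at ωB97M-V/def2-TZVP//B3LYP-D3(BJ)/def2-SVP in the gas phase in the series.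

How do the four transition states compare in the way their two new bonds advance? Laid next to one another, they come in rising order of the synchronicity at the transition state: the endo meta path, 0.79, and the exo meta path, 0.79, about the same; the endo ortho path, 0.91, and the exo ortho path, 0.94, about the same. Which bond has come further on the exo meta path? At the transition state of the exo meta path, C7-C4 is further along than C1-O5.

And where does each transition state stand along its path? In the meta pairing, the transition state of the exo meta path is early, and the transition state of the endo meta path is early. In the ortho pairing, the transition state of the endo ortho path is central, and the transition state of the exo ortho path is central.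

We turn to the products. In the calculation, they come in rising order of the reaction energy in electronic energy between the separate, relaxed molecules of the two sides at ωB97M-V/def2-TZVP//B3LYP-D3(BJ)/def2-SVP in the gas phase: the endo meta path, -31.1 kcal/mol, and the exo meta path, -30.2 kcal/mol, about the same; the endo ortho path, -28.2 kcal/mol, and the exo ortho path, -27.5 kcal/mol, about the same.

Does the reaction energy go along with the barrier here?

Among the four paths, in every pair that differs in both, the lower barrier in electronic energy above the separated molecules at ωB97M-V/def2-TZVP//B3LYP-D3(BJ)/def2-SVP in the gas phase goes with the lower reaction energy between the separate, relaxed molecules of the two sides; in two further pairs the barrier differs though the reaction energy does not.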